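Two bonds have to form in the step `CC[CH:4]=[N+:3]=[N-:6].FC(F)(F)[N:7]=[CH2:1]>>CC[C@@H:4]1[N:3]=[N:6][N:7](C(F)(F)F)[CH2:1]1`: C4-C1 and N6-N7. C4, the carbon that carries the ethyl group, is the terminal carbon of the diazo unit, and N6 is the terminal nitrogen of that same unit. C1 is the methylene end of the imine, and N7 is the imine nitrogen that carries the trifluoromethyl group. C4-N3 drops to a single bond, and C1-N7 drops to a single bond. The product is a ring of five atoms, C4, N3, N6, N7 and C1, with the ethyl group on C4 and the trifluoromethyl group on N7. The step drawn here, read from left to right, is a 1,3-dipolar cycloaddition of a diazo compound to an imine.

All of this can be read from the structures; the energy cannot. How high is the saddle point between the two ends? One saddle point can carry several numbers, all correct, so which kind of energy, which zero, which level and which medium stand behind a given figure? How far does the figure move when the level of theory is exchanged on fixed structures, and how far when the medium is exchanged?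

A figure needs its convention: here the level is ωB97M-V/def2-TZVP//B3LYP-D3(BJ)/def2-SVP in the gas phase, energies are told in electronic energy and a barrier is measured from the separated molecules, save where something else is named. The calculation assigns the step a barrier that comes to 4.7 kcal/mol above the separated molecules, in electronic energy at ωB97M-V/def2-TZVP//B3LYP-D3(BJ)/def2-SVP in the gas phase.

The structures now stay fixed, and the energy alone is evaluated anew. Level after level on the same structures (the saddle point and the minima on both sides, from B3LYP-D3(BJ)/def2-SVP), the barrier in electronic energy above the separated molecules in the gas phase reads 2.9 kcal/mol at B3LYP-D3(BJ)/def2-SVP, 5.5 kcal/mol at M06-2X/def2-TZVP, 4.3 kcal/mol at ωB97X-D/6-311+G(d,p), 6.6 kcal/mol at ωB97X-D/def2-TZVP and 4.7 kcal/mol at ωB97M-V/def2-TZVP. Each of these entries can also be set against the level that produced the geometries, and three such differences are at hand. The first concerns the second entry: from B3LYP-D3(BJ)/def2-SVP to M06-2X/def2-TZVP//B3LYP-D3(BJ)/def2-SVP the barrier, counted from the separated molecules, rises by 2.6 kcal/mol; both barriers are in electronic energy in the gas phase. Next comes the third entry, where from B3LYP-D3(BJ)/def2-SVP to ωB97X-D/6-311+G(d,p)//B3LYP-D3(BJ)/def2-SVP the barrier, counted from the separated molecules, rises by 1.4 kcal/mol; both barriers are in electronic energy in the gas phase. For the fourth entry, from B3LYP-D3(BJ)/def2-SVP to ωB97X-D/def2-TZVP//B3LYP-D3(BJ)/def2-SVP the barrier, counted from the separated molecules, rises by 3.7 kcal/mol; both barriers are in electronic energy in the gas phase.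

The medium is the last thing to vary, and the reference returns to the level of the geometries. Two solvents enter, each through two continuum models. For the first solvent, at B3LYP-D3(BJ)/def2-SVP, in electronic energy, a conductor-like polarizable continuum model of toluene in place of the gas phase lowers the barrier, counted from the separated molecules, by 1.5 kcal/mol. With the second model of the same solvent, at B3LYP-D3(BJ)/def2-SVP, in electronic energy, the SMD (solvation model based on density) continuum model of toluene in place of the gas phase lowers the barrier, counted from the separated molecules, by 2.1 kcal/mol. For the other solvent, at B3LYP-D3(BJ)/def2-SVP, in electronic energy, a conductor-like polarizable continuum model of acetonitrile in place of the gas phase lowers the barrier, counted from the separated molecules, by 3.0 kcal/mol. With its second model, at B3LYP-D3(BJ)/def2-SVP, in electronic energy, the SMD (solvation model based on density) continuum model of acetonitrile in place of the gas phase lowers the barrier, counted from the separated molecules, by 4.1 kcal/mol.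

Where does the path lead once the ring has closed? The step has a reaction energy of -25.1 kcal/mol between the minima at the two ends of the path, in electronic energy at B3LYP-D3(BJ)/def2-SVP in the gas phase. The step has a reaction energy of -29.0 kcal/mol between the minima at the two ends of the path, in electronic energy at ωB97M-V/def2-TZVP//B3LYP-D3(BJ)/def2-SVP in the gas phase.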